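`O=C1CC[N+:5](=[CH2:3])[N-:7]1.CC[C:1](C)=[CH2:6]`

The two bonds we have to make are C3-C1 and N7-C6, in the reaction `O=C1CC[N+:5](=[CH2:3])[N-:7]1.CC[C:1](C)=[CH2:6]>>CC[C@:1]1(C)[CH2:3][N:5]2CCC(=O)[N:7]2[CH2:6]1`, and as drawn nothing is broken outright: C3-N5 drops to a single bond, and C1-C6 drops to a single bond. The step drawn here, read from left to right, is a 1,3-dipolar cycloaddition of an azomethine imine to an alkene.

Let us read the partners off the board. The left one, `[CH2:3]=[N+:5]1CCC(=O)[N-:7]1`, is a five-membered ring that holds a carbonyl group and two methylene groups. In it N5 bears the positive charge and carries C3, a methylene end outside the ring, through a double bond. Its neighbour N7 bears the negative charge and is also bonded to the carbonyl carbon. The other partner is `[CH2:6]=[C:1](C)CC`, where C1 carries a methyl group and an ethyl group, and C6 is the methylene end of the alkene.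

The labels fix the orientation: C3 goes to the substituted carbon C1, and N7 goes to the terminal carbon C6. The product, `CC[C@:1]1(C)[CH2:3][N:5]2CCC(=O)[N:7]2[CH2:6]1`, has two five-membered rings that share a side. The new ring runs through C1, C3, N5, N7 and C6, and C1 now carries four carbons: methyl, ethyl, C3 and C6. Both formal charges are gone from the drawing.

Now we walk along the path, and we need our conventions on the board. As we go, unless the sentence names something else, read every energy as electronic energy at B3LYP-D3(BJ)/def2-SVP in the gas phase and every barrier as measured from the complex of the two partners. Likewise, by bond order is meant the Wiberg bond order in the IAO basis.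

We look at the gap between C3 and C1, and at the one between N7 and C6. 3% of the way along the stretch of the path in which the bonds change, the electronic energy at B3LYP-D3(BJ)/def2-SVP in the gas phase lies 9.4 kcal/mol above the complex of the two partners; C3-C1 measures 2.75 Å (bond order 0.05), N7-C6 measures 2.60 Å (0.06).

How high is the pass between the two ends? We find a barrier of 18.6 kcal/mol in electronic energy above the complex of the two partners at B3LYP-D3(BJ)/def2-SVP in the gas phase. Beside it stands a barrier of 21.7 kcal/mol in electronic energy above the complex of the two partners at ωB97M-V/def2-TZVP//B3LYP-D3(BJ)/def2-SVP in the gas phase.

Where on the path does the transition state lie? The transition state comes at 46% of the stretch of the path in which the bonds change.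

And how far have the two forming bonds come at that point? Early or late is judged here by the bond orders: on average the two forming bonds have come 37% of their way at the transition state (early under 40%, late over 60%), which makes it early; the place on the way, in per cent of the stretch, is a second measure. The path has a single stage. The transition state on this path is endo, with methyl as the reference group.

Next we return to C3-C1 and N7-C6 on the far side of the pass. 75% of the way along the stretch of the path in which the bonds change, the electronic energy at B3LYP-D3(BJ)/def2-SVP in the gas phase lies 5.0 kcal/mol above the complex of the two partners; C3-C1 measures 1.76 Å (bond order 0.82), N7-C6 measures 1.93 Å (0.69).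

At 75% of that stretch the path is not yet at its end: the energy there lies 36.0 kcal/mol above the minimum at the product end of the path. The calculation gives a reaction energy that comes to -31.0 kcal/mol in electronic energy between the minima at the two ends of the path at B3LYP-D3(BJ)/def2-SVP in the gas phase.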